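A: Take this cationic palladium complex, with a naphthyl ring and acrylonitrile on the metal. `[Pd+:6]<-1<-2([c:4]3c4ccccc4c(Oc4ccc(cc4)NC(=O)C)cc3)(<-[P:5](CC[P:2]1(C(C)C)C(C)C)(C(C)C)C(C)C)<-[CH:3](=[CH2:1]2)C#N>>[Pd+:6]<-1<-2<-3(<-[P:2](C(C)C)(C(C)C)CC[P:5]3(C(C)C)C(C)C)[C@@H:3](C#N)[CH2:1][c:4]32[cH]1cc(c1ccccc31)Oc1ccc(cc1)NC(C)=O`. In the drawing C4-C1 forms while Pd6-C1 breaks and Pd6-C4 loosens.

B: What else sits on the metal?

A: In the starting complex Pd6 holds bis(diisopropylphosphino)ethane. Its phosphorus atoms P2 and P5 both hold Pd6, and an ethane bridge joins them. The naphthyl ring holds Pd6 through C4 and carries a phenoxy group para to C4, with an acetylamino group para to the oxygen on that phenoxy ring. The alkene holds Pd6 through C3 and C1, and the nitrile sits on C3. The complex carries a single positive charge, and no counterion was included.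

B: What kind of step is this?

A: The step is the shift of an aryl carbon from cationic palladium to a bound alkene.

B: And the source?

A: Both energies and geometries were taken from OrbMol v2, which is a neural network potential.

B: How do the ligands stand around Pd6?

A: At the start C4 stands across Pd6 from P5, at the end C3 from P2, and no rearranged form was computed. At the start the alkene already lies near the plane of the other ligands, and the cost of turning it from an upright form is not counted.

B: The forecaster was given the structures, the type of step, the method and a remark on the start, but no number. The forecaster reasoned that the strongly donating chelate and the cationic centre left a vacant-like site, while the electron-poor alkene held on only moderately, through back-donation, and the start was not deeply stabilised. It saw little rotation needed to reach the saddle point. It took the naphthyl ring, enriched by the aryloxy group, as a ready migrant toward the electrophilic terminal carbon C1, with its pi system tilting to cushion the shift. The peri hydrogen and the isopropyl groups added some crowding, yet it supposed that twisting of the ring relieved much of this, and it placed the barrier slightly below that of a simple ethylene insertion on a cationic centre. It pictured a fairly early to central saddle point, with only a modest stretch at Pd6-C4, as the ipso carbon stayed bridged between the metal and C1. For the end it counted a carbon-carbon sigma bond gained for a pi bond, a stabilised alkyl bond at C3, and the arene filling the open site.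

A: What did the calculation give for the new bond?

B: C4-C1 is 2.69 Å at the start, 2.08 Å at the saddle and 1.52 Å at the end. The forecast of 2.01 Å for C4-C1 at the transition state turned out 0.07 Å too short.

A: And the bonds to the metal?

B: At the start Pd6-C4 is 2.07 Å, at the saddle point 2.14 Å. The forecast of 2.12 Å for Pd6-C4 at the saddle point came out 0.02 Å too short. At the start Pd6-C1 is 2.37 Å, at the saddle point 2.34 Å, at the end 2.74 Å. Pd6-C3 is 2.16 Å at the transition state and 2.09 Å at the end.

A: What happens inside the alkene?

B: At the start C3-C1 is 1.36 Å, at the transition state 1.42 Å, at the end 1.53 Å.

A: And the chelate?

B: Pd6-P5 passes from 2.39 Å at the start to 2.33 Å in the transition structure and to 2.25 Å at the end. Pd6-P2 passes from 2.30 Å through 2.32 Å at the saddle point to 2.37 Å. The angle P5-Pd6-P2 is 85° at the start, 85° at the transition state and 86° at the end.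

A: Where does the naphthyl ring finish?

B: The ring that moved stays on Pd6 at the end, side-on through C4 and its neighbour.

A: Now the energies.

B: OrbMol v2 imitates ωB97M-V/def2-TZVPD; a small network taught at that level on similar steps corrected its electronic energies.

A: Counted from what zero?

B: Counting starts at the starting form, with gas-phase electronic energy. The step crosses a 3.6 kcal/mol barrier. The barrier is that of a single initial conformer.

A: And the forecast of that barrier?

B: The guess of 14.0 kcal/mol for the barrier came out 10.4 kcal/mol too high.

A: How far down does the step end?

B: The second minimum sits 30.8 kcal/mol below the first. The guess for the end minus the start, -17.0 kcal/mol, came out 13.8 kcal/mol too high.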